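In `COC(=O)c1c(c([c:1]c(OC[CH:4]=[CH2:5])c(=O)c1O)CCl)C(OC)=O>>[c:1]12c(c(c(O)c(c(C(=O)OC)c2CCl)C(=O)OC)=O)OC[CH:4][CH2:5]1`, one bond has to be made, C5-C1, and none is drawn as breaking. C5-C4, a double bond in the reactant, turns into a single bond in the product.

The step is an attack of an aryl radical on an allyl group that closes a six-membered ring.

Which groups sit on and next to the reacting atoms? The ring of the reactant holds seven carbon atoms, and two ester groups, a ring carbonyl and a hydroxyl group stand on it. C1 is a ring atom with an open valence and no hydrogen. One of its neighbours carries the chloromethyl group, the other the allyloxy oxygen. C5 is the methylene end of the allyl group, and C4 is its inner carbon.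

Which atom carries the open valence in the product? As drawn, that atom is C4.

How far apart are the two carbons at the saddle point, and what does the double bond look like there? The computed structure has C5-C1 of length 2.27 Å in the transition structure, with C5-C4 measuring 1.35 Å at the transition state. The pictures on either side give C5-C4 measuring 1.32 Å at the start of the path and a C5-C4 distance of 1.48 Å at the path's end. The new bond measures a C5-C1 distance of 1.53 Å at the path's product end.

How high is the climb? For the energies, barriers count from the minimum at the start of the path, as gas-phase free energy (Grimme's treatment of low modes, 298 K, 1 atm). The neural network potential OrbMol v2 yielded both geometries and energies. This step carries an 8.5 kcal/mol barrier. A single starting conformer underlies the barrier.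

Where does the step finish? For the product, the calculation yields a reaction energy that comes to -24.4 kcal/mol from the first minimum to the last. The potential imitates ωB97M-V/def2-TZVPD.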